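The forecaster thought at once of an electrocyclic ring closure of four electrons. The open chain `[H]/[N:7]=[N:4]\[C:5](N)=[CH:9]\C` runs from N7, which bears a hydrogen, through N4 and C5 to the terminal carbon C9, which bears a methyl group; C5 carries an amino group. In the product `C[CH:9]1[NH:7][N:4]=[C:5]1N` these four atoms make up a four-membered ring. As drawn, C9-N7 forms. C5-C9 drops to a single bond, C5-N4 rises to a double bond, and N4-N7 drops to a single bond. No bond breaks.

The forecaster reasoned that a thermal closure of this kind should be demanding, since the two termini would have to twist out of conjugation before the new bond could pay anything back. It expected a small ring that costs energy to make, and it thought that the transition state would inherit part of that cost. Against this, the forecaster argued that the amino group on C5 should push negative character onto C9, while the forecaster pictured N7 as the accepting end of the chain. The closure would then take on something of a nucleophilic attack, and the forecaster judged that this should take something off the barrier. The methyl group on C9 was expected to count for next to nothing. For the new bond, the forecaster expected a contact still stretched against its final length. On the position of the saddle point, the forecaster reasoned that electrocyclic closures should keep their termini at a middling distance, and it guessed a central transition state.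

Now the calculation, beginning with the geometry. The reacting atoms form a ring of four atoms at the saddle point, and the path has a single stage. The optimised saddle point has C9-N7 at 2.11 Å at the transition state, against C9-N7 at 1.50 Å at the product end of the path. The blind forecast of 2.05 Å for C9-N7 at the transition state is 0.06 Å shorter than the calculated value and counts as a hit.

The height of the climb needs a convention: the level is ωB97M-V/def2-TZVP//B3LYP-D3(BJ)/def2-SVP in the gas phase and the energies are given in electronic energy, unless something else is named; a barrier is counted from the minimum at the reactant end of the path. Closing the ring costs a barrier in electronic energy above the minimum at the reactant end of the path at ωB97M-V/def2-TZVP//B3LYP-D3(BJ)/def2-SVP in the gas phase that comes to 37.8 kcal/mol. On this height, the blind forecast of 44.0 kcal/mol for the barrier in electronic energy above the minimum at the reactant end of the path at ωB97M-V/def2-TZVP//B3LYP-D3(BJ)/def2-SVP in the gas phase lies 6.2 kcal/mol over the calculated value. Between the two minima the calculation finds a reaction energy in electronic energy between the minima at the two ends of the path at ωB97M-V/def2-TZVP//B3LYP-D3(BJ)/def2-SVP in the gas phase that comes to -4.0 kcal/mol. At this level the closure is downhill overall, so the guess that the ring would cost energy to make does not hold.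

What remains is how far the bonds have come at the saddle point, and for that charges are IAO charges and bond orders are Wiberg bond orders in the IAO basis, at B3LYP-D3(BJ)/def2-SVP. The new bond appears as C9-N7 with a bond order of 0.63 at the transition state, and C9-N7 has made 60% of its change in bond order. The three bonds of the old chain stand as C5-C9 with a bond order of 1.20, C5-N4 with a bond order of 1.54 and N4-N7 with a bond order of 1.31. As to where the saddle point lies along the path, the blind forecast that the transition state would be central does not hold: the saddle point is late.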